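Question: for the loss of water from `C=CN(N)C(C)(C)O`, how close does a forecast made from the structures alone come to the barrier, to the lengths of the changing bonds and to the position of the transition state?

The forecaster could see the labelled reaction, `C=C[N:4]([NH2:2])[C:5](C)(C)[OH:1]>>[H]/[N:2]=[N+:4](\C=C)[C-:5](C)C.[OH2:1]`, the list of bonds that change, the level of theory and the medium. It could see no energy, no distance and no bond order. What the drawing shows is this. C5 carries two methyl groups, the hydroxyl oxygen O1 and the nitrogen N4. N4 also carries a vinyl group and the terminal nitrogen N2, which bears H2. In the step C5-O1 breaks, N2-H2 breaks and O1-H2 forms, so water leaves. The other product, `[H]/[N:2]=[N+:4](\C=C)[C-:5](C)C`, is drawn with a positive formal charge on N4 and a negative one on C5. The reacting atoms C5, O1, H2, N2 and N4 close a ring of five atoms at the transition state.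

From this the forecaster reasoned as follows. It expected the lone pair on N4 and the two methyl groups to support positive charge on C5 as the oxygen departs. The forecaster thought that the proton would have no incentive to move until the oxygen had taken up negative character. The carbon-oxygen bond should therefore be stretched a long way at the saddle point, and the new bond from oxygen to hydrogen should still be elongated there. The forecaster argued that a charge-separated product with no surroundings to support it would cost energy, and it concluded that the transition state should lie late on the path. For the barrier the forecaster pictured three costs: a cramped ring of five atoms for a proton transfer, a weakly acidic donor nitrogen, and the costly product. It expected the vinyl group to offer some delocalisation that would fall short of paying for the charge separation.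

Now the calculation, geometry before energy. At the saddle point it gives 1.52 Å for O1-H2 and 2.37 Å for C5-O1 and 1.12 Å for N2-H2 at the transition state. For reference, the starting minimum has a C5-O1 distance of 1.43 Å at the reactant end of the path and an N2-H2 distance of 1.02 Å, and the finished water shows an O1-H2 distance of 0.99 Å at the product end of the path. The saddle point is identified by a single imaginary frequency of 392i cm-1, and O1-H2 makes up 66% of the stretching of the three forming and breaking bonds in the imaginary mode.

How far has each bond gone? Here charges are IAO charges and bond orders are Wiberg bond orders in the IAO basis, at B3LYP-D3(BJ)/def2-SVP. On that scale C5-O1 has made 83% of its change in bond order at the transition state, while O1-H2 has made 34% of its change in bond order. For the bond from nitrogen to hydrogen, N2-H2 has made 32% of its change in bond order. The calculation also gives a bond order of 1.50 for C5-N4. As for the sequence, along the path O1-H2 lags behind C5-O1, and along the path O1-H2 and N2-H2 change together. The path has a single stage. The oxygen carries -0.55 e on O1 at the reactant end of the path and -0.89 e on O1 at the transition state. Over the whole set, on average the three forming and breaking bonds stand at 50% of their change in bond order.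

Then the energies, for which the level is M06-2X/def2-TZVP//B3LYP-D3(BJ)/def2-SVP in the gas phase and the energies are given in electronic energy, unless something else is named; a barrier is counted from the minimum at the reactant end of the path. The calculation gives a barrier of 46.5 kcal/mol in electronic energy above the minimum at the reactant end of the path at M06-2X/def2-TZVP//B3LYP-D3(BJ)/def2-SVP in the gas phase. Between the ends of the path it gives a reaction energy of 24.0 kcal/mol in electronic energy between the minima at the two ends of the path at M06-2X/def2-TZVP//B3LYP-D3(BJ)/def2-SVP in the gas phase. On the dependence on the method, the same saddle point gives a barrier in electronic energy above the minimum at the reactant end of the path in the gas phase of 44.5 kcal/mol at B3LYP-D3(BJ)/def2-SVP, 44.8 kcal/mol at ωB97M-V/def2-TZVP and 46.5 kcal/mol at M06-2X/def2-TZVP.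

The verdicts, item by item. On the new bond to hydrogen: the blind forecast of 1.30 Å for O1-H2 at the transition state came out 0.22 Å too short. On the breaking bond to carbon: the forecast of 2.10 Å for C5-O1 came out 0.27 Å too short. On the position along the path: the blind forecast that the transition state would be late does not hold: the transition state is central. On the height of the climb: the blind forecast of 42.0 kcal/mol for the barrier in electronic energy above the minimum at the reactant end of the path at M06-2X/def2-TZVP//B3LYP-D3(BJ)/def2-SVP in the gas phase came out 4.5 kcal/mol too low.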